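`CCC[C@H:9]1[CH2:7][C:8](=O)[O:3]1`

The drawing puts a propyl chain and one hydrogen on C9, two hydrogens on C7 and a carbonyl oxygen on C8: `CCC[C@H:9]1[CH2:7][C:8](=O)[O:3]1>>CCC[CH:9]=[CH2:7].O=[C:8]=[O:3]`. The step drawn here, read from left to right, is a loss of carbon dioxide from a beta-lactone ([2+2] cycloreversion to an alkene). The reactant is a cyclic ester with a four-membered ring, in which O3 joins the carbonyl carbon C8 to the stereocentre C9, and C7 bridges C8 and C9 on the other side. Two bonds break: C7-C8 and C9-O3. C7-C9 rises to a double bond, and this gives pentene, with C7 as its methylene end and the propyl chain on C9. O3-C8 also rises to a double bond, and C8, bonded now to O3 and the carbonyl oxygen alone, is the carbon of carbon dioxide. C9 is no longer a stereocentre in the alkene. The level is B3LYP-D3(BJ)/def2-SVP throughout, and the kind of energy is electronic; the structures are the gas-phase ones throughout, and a solvent model is laid on them in single-point calculations; every barrier is taken from the reactant at its lowest located minimum. From the gas phase to a conductor-like polarizable continuum model of acetonitrile this step's barrier goes from 36.0 kcal/mol to 33.1 kcal/mol; the shift with the change of medium is -2.9 kcal/mol. With 172 steps of this class counted, the same change of medium shifts the barrier by -4.1 kcal/mol in the median, and by -6.8 kcal/mol to -0.6 kcal/mol in eight of ten; this step belongs to those counted and lies within that span. If a further step of this class is in question, the estimate of the barrier in the conductor-like model of acetonitrile is the value in the gas phase less 4.1 kcal/mol, in most cases within 3.5 kcal/mol, the span's greatest distance from the median; the margin is as wide as the shift scatters in the class and says nothing of a model's accuracy; more than half of the median shift is margin here (3.5 kcal/mol of 4.1 kcal/mol): the direction carries to a further step, the size much less so. Worked through for this step, 36.0 kcal/mol less 4.1 kcal/mol equals 31.9 kcal/mol, while the conductor-like model of acetonitrile gives 33.1 kcal/mol, so that 1.2 kcal/mol lies between the two, inside the margin; without the 4.1 kcal/mol of the rule the gap is 2.9 kcal/mol.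

How often such an estimate holds was counted on some computed cases of the class; for further cases it may hold less often.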